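Here is today's reaction on the board: `O=[C:7]=[CH2:4].O=[C:6]=[CH2:1]>>O=[C:7]1[CH2:4][C:6](=O)[CH2:1]1`.

C4-C6 and C7-C1 are new bonds to make, and C4-C7 and C1-C6 each drops to a single bond. No bond you draw breaks outright. What do you have on the left? You have the same molecule twice, a ketene, and the labels let you keep the two copies apart: `O=[C:7]=[CH2:4]` and `O=[C:6]=[CH2:1]`. In each copy a central carbon carries one double bond to oxygen and one double bond to a methylene carbon. So C7 and C6 are the central carbons, and C4 and C1 are the methylene ends.

What has to happen at each carbon? C4, the methylene end of one copy, forms a new bond to C6, the central carbon of the other copy. C1, the methylene end of that other copy, forms a new bond to C7. Each new bond joins a methylene end to a central carbon, so the two copies are linked head to tail.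

Do the oxygens take part? As drawn, each carbon-oxygen double bond stays double from left to right, at C7 and at C6 alike. Do the hydrogens move? Each methylene end keeps its two hydrogens.

Now walk round what you have drawn on the right: C7 to C4, C4 to C6, C6 to C1, C1 to C7. That is a four-membered ring of carbon atoms, `O=[C:7]1[CH2:4][C:6](=O)[CH2:1]1`. C7 and C6 are bonded to each other by no bond, each of them carries one oxygen, and C4 and C1 are the two methylene groups between them. Every atom of both copies ends up in this one ring compound.

How high is the barrier to this step?

No structure was relaxed in a solvent: each number there rests on single points at the gas-phase geometries and is set against the gas phase; energies are electronic, at B3LYP-D3(BJ)/def2-SVP, the barrier counted from the complex of the two partners; 0.5 kcal/mol or less counts as about the same.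

The calculation finds a barrier of 21.9 kcal/mol in the gas phase for this step.

For acetonitrile, the conductor-like model lowers the barrier by 5.8 kcal/mol; SMD lowers it by 6.9 kcal/mol.

For toluene, the conductor-like model lowers the barrier by 3.0 kcal/mol; SMD lowers it by 3.7 kcal/mol.

In the conductor-like model the barrier comes out 2.8 kcal/mol lower in acetonitrile than in toluene.

Charges are IAO charges.

The labelled atoms, as drawn, are the methylene carbons C4 and C1 and the central carbons C7 and C6; at them C4-C6 and C7-C1 form, and C4-C7 and C1-C6 each drops to a single bond.

The labelled atoms bear 0.19 e less charge, whatever its sign, at the transition state than at the reactant end of the path.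

Of every 100 steps computed alike whose labelled atoms bear over 0.10 e less charge, signs aside, at the transition state, acetonitrile in the conductor-like model lowers the barrier in 31, leaves it about the same in 35 and raises it in 34: this step is one of the 31 with the lower barrier; in SMD acetonitrile lowers this step's barrier.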